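Student: How far can the structures alone take us on `O=[S@:8]1[CH2:6][CH:9]=[CH:3][C@@H:1](c2ccoc2)[O:5]1>>O=[S:8]=[O:5].c1cc(/[CH:1]=[CH:3]/[CH:9]=[CH2:6])co1`: how high is the barrier, and what does the transition state look like?

Tutor: The forecaster thought that the six-membered ring would open in a single event, with two sigma bonds cleaving at once. The step drawn here, read from left to right, is a retro-hetero-Diels-Alder loss of sulfur dioxide from a sultine to a diene. Read the drawing with care. The ring runs S8, C6, C9, C3, C1, O5 and back to S8, six atoms in all, with its double bond between C9 and C3. The furyl group stands on C1, and S8 carries a second oxygen outside the ring. On the way to the products, C1-O5 and C6-S8 break, C9-C3 drops to a single bond, and C6-C9 and C3-C1 rise to double bonds. O5-S8 rises to a double bond in the departing sulfur dioxide.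

The forecaster reasoned that the furyl group could delocalize positive or radical character developing at C1. It thought that the sulfur side could take up the emerging negative character. It concluded that C1-O5 should run ahead of C6-S8. It expected C1-O5 to be stretched beyond its resting value. The forecaster assumed that C6-S8 would be a longer and softer bond to begin with, and it expected a longer distance there at the transition state. It also expected that distance to mean a smaller advance in relative terms.

For the barrier, the forecaster reasoned that the diene would gain conjugation with the furyl ring. It argued that the gain from splitting into two molecules would appear only after the transition state. It judged the height of the barrier on those two points. The forecaster judged the transition state central. It reasoned that both bonds would be partly broken at that point, with the diene and the new sulfur-oxygen double bond only partly developed.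

Now for the calculation, one item at a time. The saddle point comes with a single imaginary frequency of 326i cm-1. Take the carbon-oxygen bond to begin with: the optimised structures have C1-O5 measuring 1.45 Å at the reactant end of the path and C1-O5 measuring 1.96 Å at the transition state. The forecast of 2.10 Å for C1-O5 is 0.14 Å longer than the calculated value and counts as a hit. On the sulfur side, the same two structures have C6-S8 measuring 1.85 Å at the reactant end of the path and C6-S8 measuring 2.13 Å at the transition state. The forecast of 2.45 Å for C6-S8 is 0.32 Å longer than the calculated value.

Lengths give way to bond orders here. Bond orders are Wiberg bond orders in the IAO basis and charges are IAO charges, at B3LYP-D3(BJ)/def2-SVP. The bond order of C6-S8 at the transition state, 0.52, is larger than that of C1-O5, 0.40. Along the carbon chain, the saddle point carries a C6-C9 bond order of 1.27 at the transition state, a C3-C1 bond order of 1.28 and a C9-C3 bond order of 1.57. At the sulfur end, the same point has an O5-S8 bond order of 1.04.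

How far has each breaking bond travelled by then? C6-S8 stands at 41% of its change in bond order, and C1-O5 stands at 57% of its change in bond order. At the transition state, C1-O5 is further along than C6-S8. The motion across the saddle point tells its own part of the story: C1-O5 makes up 72% of the stretching of the two breaking bonds in the imaginary mode, and C6-S8 makes up 28% of the stretching of the two breaking bonds in the imaginary mode. The structure has a synchronicity of 0.84 at the transition state. On average the two breaking bonds stand at 49% of their change in bond order at the transition state. The blind forecast that the transition state would be central holds: the saddle point is central.

That leaves the energy. Energies are given in electronic energy with zero-point energy at ωB97X-D/def2-TZVP//B3LYP-D3(BJ)/def2-SVP in the gas phase, unless something else is named, and a barrier is counted from the reactant at its lowest located minimum. The step as a whole comes with a reaction energy of -1.8 kcal/mol in electronic energy with zero-point energy between the separate, relaxed molecules of the two sides at ωB97X-D/def2-TZVP//B3LYP-D3(BJ)/def2-SVP in the gas phase. For the climb itself, in the calculation, the barrier in electronic energy with zero-point energy above the reactant at its lowest located minimum in the gas phase, always with the saddle point and the minima on both sides as optimised at B3LYP-D3(BJ)/def2-SVP, comes to 14.5 kcal/mol at B3LYP-D3(BJ)/def2-SVP, 12.5 kcal/mol at B3LYP-D3(BJ)/6-31G(d), 18.8 kcal/mol at PBE0-D3(BJ)/def2-SVP, 13.2 kcal/mol at PBE0-D3(BJ)/def2-TZVP and 15.8 kcal/mol at ωB97X-D/def2-TZVP. The blind forecast of 26.0 kcal/mol for the barrier in electronic energy with zero-point energy above the reactant at its lowest located minimum at ωB97X-D/def2-TZVP//B3LYP-D3(BJ)/def2-SVP in the gas phase lies 10.2 kcal/mol over the calculated value.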